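Start with the groups at the reacting atoms, and read them off the drawing: `Brc1ccc([CH2:4][OH:1])cc1.C1CC[C:3](=[O:6])C1>>Brc1ccc([CH:4]=[O:1])cc1.C1CC[CH:3]([OH:6])C1`. The step drawn here, read from left to right, is an uncatalysed transfer of two hydrogens from an alcohol to a carbonyl group. What sits on C4 in the alcohol `[OH:1][CH2:4]c1ccc(Br)cc1`? You find O1, which carries H1, then two hydrogens, one of them H4, and a benzene ring whose carbon opposite the point of attachment bears a bromine atom. What sits on C3 in the ketone `[O:6]=[C:3]1CCCC1`? You find O6, joined by a double bond, and two methylene groups of a ring of five carbons, with C3 itself one of the five. No hydrogen stands on C3 in this drawing. Which bonds have to change? You can name them by reading the labels across the arrow. C4-H4 breaks and O1-H1 breaks. H4-C3 forms and H1-O6 forms. H4 passes from C4 to C3, and H1 passes from O1 to O6, and the two hydrogens end up on different atoms of the ketone. What becomes of the two bonds between carbon and oxygen? C4-O1 rises to a double bond, and C3-O6 drops to a single bond. What do you have on the right of the arrow? The aldehyde `[O:1]=[CH:4]c1ccc(Br)cc1` has one hydrogen on C4, beside the benzene ring and O1. The alcohol `[OH:6][CH:3]1CCCC1` is cyclopentanol, with a hydroxyl group made of O6 and H1 on C3. Nothing was optimised in a solvent model: the gas-phase geometries are kept, and the energy in such a model is computed on them as they are; one level serves throughout, B3LYP-D3(BJ)/def2-SVP, and the energies are electronic; the zero of every barrier is the separated molecules. For this step the calculation gives a barrier of 22.3 kcal/mol in a conductor-like polarizable continuum model of acetonitrile and of 22.1 kcal/mol in the SMD (solvation model based on density) continuum model of acetonitrile: a change of -0.2 kcal/mol. With 249 steps of this class counted, the same change of model shifts the barrier by -0.8 kcal/mol in the median, and by -1.0 kcal/mol to -0.5 kcal/mol in eight of ten; this step belongs to those counted and lies above that span. Turning to a further step of this class, the barrier in the SMD model of acetonitrile is estimated as the one in the conductor-like model of acetonitrile less 0.8 kcal/mol; the margin on that is 0.3 kcal/mol, the span's greatest distance from the median; such a margin leaves each model's own error aside. Taking this step as the case, 22.3 kcal/mol less 0.8 kcal/mol is 21.5 kcal/mol, and the calculation in the SMD model of acetonitrile has 22.1 kcal/mol, a distance of 0.6 kcal/mol, outside the margin; with nothing taken off the gap would be 0.2 kcal/mol: on this step the rule does worse than leaving the barrier as it is. On the same geometries the more reliable ωB97M-V/def2-TZVP puts this step's gas-phase barrier 9.4 kcal/mol higher than B3LYP-D3(BJ)/def2-SVP does.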